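Two bonds have to be made in `C1CC1/[CH:4]=[S+:9]/[O-:3].COC(=O)C[C:7]#[CH:1]>>COC(=O)C[C:7]1=[CH:1][O:3][S:9][C@@H:4]1C1CC1`: C4-C7 and O3-C1. Nothing breaks outright. C4-S9 drops to a single bond. The triple bond between C7 and C1 drops to a double bond. On the left, C4 of the sulfine bears the cyclopropyl group and one hydrogen, S9 carries the formal positive charge, and O3 the formal negative one. C7 of the alkyne bears the methylene group that leads on to the ester group, and C1 is the terminal carbon with its hydrogen. The sulfine's carbon-sulfur-oxygen chain has C4 and O3 at its two ends, and these two atoms take up C7 and C1. The sulfine thus supplies three ring atoms, C4, S9 and O3, and the alkyne supplies two, C7 and C1. The drawn product holds a five-membered ring with one sulfur, one oxygen and three carbons, it has no formal charges left, and C4 is now a stereocentre bearing hydrogen, the cyclopropyl group, S9 and C7.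

The step drawn here, read from left to right, is a 1,3-dipolar cycloaddition of a sulfine (a thiocarbonyl oxide) to an alkyne. This sulfine has two forms, and this step starts from the one with the larger group on carbon across from the oxygen; its barrier and reaction energy count from that form alone.

At the transition state the reacting atoms form a ring of five atoms, C4, C7, C1, O3 and S9. In what follows, energies are given in electronic energy at B3LYP-D3(BJ)/def2-SVP in the gas phase and a barrier is counted from the complex of the two partners, unless something else is named. For the bonds, the bond orders are of Wiberg's kind, in the IAO basis and the charges are IAO charges.

The pairs to watch are C4 with C7 and O3 with C1: 26% of the way along the stretch of the path in which the bonds change, the electronic energy at B3LYP-D3(BJ)/def2-SVP in the gas phase lies 17.7 kcal/mol above the complex of the two partners; C4-C7 measures 2.43 Å (bond order 0.18), O3-C1 measures 2.18 Å (0.21). Where on that stretch does the transition state lie? 38% of the stretch of the path in which the bonds change lies before the transition state. How high does it stand above the complex? The calculation finds a 19.4 kcal/mol barrier at B3LYP-D3(BJ)/def2-SVP in the gas phase, in electronic energy, above the complex of the two partners. Beside it stands a 26.9 kcal/mol barrier at ωB97M-V/def2-TZVP//B3LYP-D3(BJ)/def2-SVP in the gas phase, in electronic energy, above the complex of the two partners. How far along are the two forming bonds at the transition state? Early or late is judged here by the bond orders: on average the two forming bonds have come 30% of their way at the transition state (early under 40%, late over 60%), which makes it early; the place on the way, in per cent of the stretch, is a second measure. The path runs in one stage.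

The same two pairs of atoms, C4 with C7 and O3 with C1, are the ones to read again: 76% of the way along the stretch of the path in which the bonds change, the electronic energy at B3LYP-D3(BJ)/def2-SVP in the gas phase lies 11.4 kcal/mol below the complex of the two partners; C4-C7 measures 1.90 Å (bond order 0.81), O3-C1 measures 1.63 Å (0.87). The point at 76% of that stretch is not the path's end: its energy stands 44.9 kcal/mol above the minimum at the product end of the path. The calculation gives a -56.3 kcal/mol reaction energy at B3LYP-D3(BJ)/def2-SVP in the gas phase, in electronic energy, between the minima at the two ends of the path. The def2-SVP basis is too small for the bonds of oxidised sulfur. B3LYP-D3(BJ)/def2-SVP puts this step's reaction energy too low: on the same geometries ωB97M-V/def2-TZVP gives -47.0 kcal/mol.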